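`CC(=O)/[CH:2]=[N+:4](/C)[O-:9].NC(=O)[CH:1]=[CH2:6]`

Two new bonds have to be made here: C2-C1 forms and O9-C6 forms. Nothing is cleaved outright. In the drawn structures C2-N4 drops to a single bond and C1-C6 drops to a single bond as well. The partners are `CC(=O)/[CH:2]=[N+:4](/C)[O-:9]`, which carries an acetyl group on C2 and a methyl group on N4, and `NC(=O)[CH:1]=[CH2:6]`, whose primary amide group stands on C1 while C6 is a plain methylene end. The product `CC(=O)[C@@H:2]1[N:4](C)[O:9][CH2:6][C@@H:1]1C(N)=O` is a five-membered ring that holds N4 and O9 side by side, with the acetyl and amide groups on neighbouring ring carbons. At the saddle point the reacting atoms form a ring of five atoms, and the approach is exo.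

How high is the climb to that saddle point? And what does a chemist mean by "the barrier" when one and the same saddle point can be quoted in several ways? A convention is needed before any value is read: the level is ωB97M-V/def2-TZVP//B3LYP-D3(BJ)/def2-SVP in the gas phase and the energies are given in electronic energy, unless something else is named; a barrier is counted from the separated molecules.

In that convention the calculation finds a barrier in electronic energy above the separated molecules at ωB97M-V/def2-TZVP//B3LYP-D3(BJ)/def2-SVP in the gas phase that comes to 9.1 kcal/mol. This is the bare figure, and the kinds of energy are taken in turn from there. With the vibrations in their ground state counted in, the result is a barrier in electronic energy with zero-point energy above the separated molecules at ωB97M-V/def2-TZVP//B3LYP-D3(BJ)/def2-SVP in the gas phase that comes to 10.8 kcal/mol. Next comes a barrier in enthalpy above the separated molecules at ωB97M-V/def2-TZVP//B3LYP-D3(BJ)/def2-SVP in the gas phase that comes to 9.9 kcal/mol. What happens on the way to free energy, where two molecules become one species? On the geometry's own level, going from electronic energy to free energy (harmonic, 1 atm) at B3LYP-D3(BJ)/def2-SVP in the gas phase raises the barrier, counted from the separated molecules, by 15.6 kcal/mol. The corresponding value for the step is a barrier in free energy (harmonic, 1 atm) above the separated molecules at ωB97M-V/def2-TZVP//B3LYP-D3(BJ)/def2-SVP in the gas phase that comes to 24.6 kcal/mol. With the soft vibrations handled in the other way, the same saddle point has a barrier in free energy (low modes after Grimme, 1 atm) above the separated molecules at ωB97M-V/def2-TZVP//B3LYP-D3(BJ)/def2-SVP in the gas phase that comes to 24.9 kcal/mol.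

A free energy also carries a reference concentration. The standard state for dissolved species takes every species at a concentration of one mole per litre, whereas the gas convention takes each at a pressure of one atmosphere. Quoted that way, the computed value is a barrier in free energy (low modes after Grimme, 1 M) above the separated molecules at ωB97M-V/def2-TZVP//B3LYP-D3(BJ)/def2-SVP in the gas phase that comes to 23.0 kcal/mol.

What do other methods make of the same geometries? Side by side, the barrier in electronic energy above the separated molecules in the gas phase, always with the saddle point and the minima on both sides as optimised at B3LYP-D3(BJ)/def2-SVP, comes to 4.3 kcal/mol at B3LYP-D3(BJ)/def2-SVP, 14.2 kcal/mol at B3LYP/6-31G(d), 9.9 kcal/mol at B3LYP-D3(BJ)/def2-TZVP, 12.1 kcal/mol at ωB97X-D/def2-TZVP and 9.1 kcal/mol at ωB97M-V/def2-TZVP. The shifts are counted against the method that supplied the geometries: set against B3LYP-D3(BJ)/def2-SVP, B3LYP/6-31G(d)//B3LYP-D3(BJ)/def2-SVP raises the barrier, counted from the separated molecules, by 9.8 kcal/mol, both in electronic energy in the gas phase. With the basis changed and the functional kept, set against B3LYP-D3(BJ)/def2-SVP, B3LYP-D3(BJ)/def2-TZVP//B3LYP-D3(BJ)/def2-SVP raises the barrier, counted from the separated molecules, by 5.6 kcal/mol, both in electronic energy in the gas phase. For the remaining functional, set against B3LYP-D3(BJ)/def2-SVP, ωB97X-D/def2-TZVP//B3LYP-D3(BJ)/def2-SVP raises the barrier, counted from the separated molecules, by 7.7 kcal/mol, both in electronic energy in the gas phase.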